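`CCC[N-:6]/[N+:2](C)=[N:8]/C.FC(F)(F)[C:7]#[CH:1]>>CCC[N:6]1[N:2](C)[N:8](C)[C:7](C(F)(F)F)=[CH:1]1`

`C/[N:8]=[N+:2](\C)[N-:6]c1ccccc1.FC(F)(F)[C:7]#[CH:1]>>C[N:8]1[N:2](C)[N:6](c2ccccc2)[CH:1]=[C:7]1C(F)(F)F`

Read from left to right, both reactions drawn here are of one class: each is a 1,3-dipolar cycloaddition of an azimine to an alkyne.

The propyl member and the phenyl member share the same alkyne and the same azimine core. The alkyne carries a hydrogen on its terminal carbon, C1, and a trifluoromethyl group on its inner carbon, C7. The azimine core is a chain of three nitrogen atoms. N8 bears a methyl group and is double-bonded to the central N2, N2 bears a methyl group and the formal positive charge, and N6 bears the formal negative charge. In both members, two bonds form in the same step: N8-C7 and N6-C1. These bonds join the two ends of the nitrogen chain to the two alkyne carbons, and no bond breaks as drawn. The N8-N2 double bond drops to a single bond, and the C7-C1 triple bond becomes a double bond. The one group that differs stands on N6, a reacting atom that gains a bond. In the propyl member, this group is a straight chain of three carbon atoms, attached through its terminal methylene carbon. In the phenyl member, it is a benzene ring, attached through one ring carbon. Each product is a neutral ring of five atoms, N6, N2, N8, C7 and C1, and every substituent stays on the atom that carried it in the starting molecules.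

Each structure is the one optimised at B3LYP-D3(BJ)/def2-SVP, whatever the level of its energy; both members' barriers are counted from the separated molecules; all barriers here are electronic energies in the gas phase; gaps of 1.0 kcal/mol or less are left uncalled.

At M06-2X/def2-TZVP one finds a barrier of 12.3 kcal/mol for the propyl member and of 11.5 kcal/mol for the phenyl member, a gap of 0.8 kcal/mol: too close to call.

The propyl member's barrier stands at 12.0 kcal/mol and the phenyl member's at 10.4 kcal/mol at ωB97M-V/def2-TZVP; the phenyl member's is the lower by 1.6 kcal/mol.

Going from M06-2X/def2-TZVP to ωB97M-V/def2-TZVP, the barrier of the propyl member moves by -0.3 kcal/mol, that of the phenyl member by -1.1 kcal/mol; with its sign, as the phenyl member's barrier less the propyl member's, the gap reads -0.8 kcal/mol and then -1.6 kcal/mol: a move of 0.8 kcal/mol.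

Taking the counted pairs of the class together, 570 pairs of 377 reactions, a barrier's move has a median size of 1.0 kcal/mol, a gap's move one of 0.4 kcal/mol, and eight of ten gaps move by no more than 0.8 kcal/mol; where the gap is called at M06-2X/def2-TZVP, in 402 pairs, the order holds at ωB97M-V/def2-TZVP in 358, turns in none and is too close to call in 44; this pair is among those counted.

For a further pair of this class, the gap at M06-2X/def2-TZVP stands for the gap at ωB97M-V/def2-TZVP, give or take 0.8 kcal/mol in eight cases of ten; a barrier by itself moves by 1.0 kcal/mol in the median, at least twice as far as a gap (0.4 kcal/mol); how true either level is lies outside these numbers.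

For this pair the gap's move is 0.8 kcal/mol: within the 0.8 kcal/mol of eight in ten; the order of the two is too close to call at M06-2X/def2-TZVP and called at ωB97M-V/def2-TZVP, with the phenyl member the lower.

How often such an estimate holds was counted on some computed cases of the class; for further cases it may hold less often.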